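How high is the barrier in this palladium complex? The drawing sets out the step: `[Pd+:6]<-1([C@H:5]([CH2:4]c2ncn(c2-c2c(cc(cc2F)F)F)-c2ccc(OC)cc2)C(OC)=O)<-[P:3](CC[P:1]1(c1ccccc1)c1ccccc1)(c1ccccc1)c1ccccc1>>[PdH+:6]<-1<-2(<-[CH:5](C(=O)OC)=[CH:4]2c2c(n(cn2)-c2ccc(cc2)OC)-c2c(F)cc(F)cc2F)<-[P:1](c2ccccc2)(c2ccccc2)CC[P:3]1(c1ccccc1)c1ccccc1`

The step is a beta-hydride elimination at cationic palladium. An arrow marks a ligand atom that lends electrons to the metal, and arrows from neighbouring carbons stand together for one side-on hold. The source of the geometries and energies is a neural network potential, OrbMol v2. In the drawing Pd6-H4 forms while C4-H4 breaks; C4 joins Pd6 as part of the bound alkene. Carbon C5 carries a methyl ester, and C4 carries an imidazole ring whose next carbon holds a fluorinated phenyl ring and whose next nitrogen holds a methoxyphenyl ring. The ligands on Pd6 at the start include bis(diphenylphosphino)ethane. The drawing leaves it out, but at the start H4 and C4 are already held by Pd6, an agostic contact. The complex is a cation with one charge, taken without a counterion. The bound alkene ends with its two groups on opposite sides of the double bond. On Pd6, C5 lies opposite P1 at the start and the former H4 opposite P3 at the end, and no rearranged form was computed.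

The forecaster saw the kind of step, the drawing and a short note on the start, and it had no number. It reasoned that the hydrogen already leaned into the cationic metal, that no ligand had to leave, and that the chelate would hold a square-planar frame, so the barrier had to be small. It then weighed what pushed upward: the ester made the alkyl enolate-like with a strong metal-carbon bond and left a poor alkene donor, and the new hydride had to sit opposite a phosphorus. The large ring group on C4 offered some help through conjugation, though crowding limited it. It therefore judged the step mildly uphill, with a barrier only slightly above the energy of the step. With the final form uphill and the way back tiny, it placed the saddle point late, with Pd6-H4 almost a full bond and C4-H4 strongly stretched.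

OrbMol v2 aims to copy ωB97M-V/def2-TZVPD; a small network trained at that level on like steps corrected the electronic energies. Zero-point energy is left out of the electronic energies, while a hydrogen moves in this step. Barriers count from the starting form, as gas-phase electronic energy. The calculation finds an activation barrier of 4.7 kcal/mol. The barrier rests on one starting conformer. The guess of 7.0 kcal/mol for the barrier was 2.3 kcal/mol too high. Counted from the start, the final form is 2.7 kcal/mol higher, and the guess of 5.0 kcal/mol for end minus start proved 2.3 kcal/mol too high.

The geometry comes next. At the start C4-H4 is 1.21 Å, at the saddle point 1.72 Å, and the guess for C4-H4 in the transition structure, 1.50 Å, proved 0.22 Å too short. Pd6-H4 passes from 1.59 Å in the transition state to 1.57 Å at the end, and the guess of 1.62 Å for Pd6-H4 at the saddle ended up 0.03 Å too long. At the start Pd6-C4 is 2.30 Å, at the saddle point 2.27 Å. Pd6-C5 measures 2.16 Å in the transition structure, against 2.06 Å at the start and 2.27 Å at the end. C5-C4 stands at 1.41 Å at the transition state, against 1.49 Å at the start and 1.37 Å at the end. Pd6-P3 moves from 2.26 Å through 2.33 Å at the saddle to 2.36 Å. Pd6-P1 is 2.31 Å at the start, 2.27 Å at the saddle point and 2.23 Å at the end. The angle C5-Pd6-P3 reads 99° in the transition state, against 100° at the start and 92° at the end. One barrier of the step, forward or back, lies near the method's error.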